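`C/[N:8]=[N+:7](\C)[N-:6]C(=O)C(F)(F)F.CO[C:3]#[C:2]C`

Two bonds have to be made, and no bond has to be broken outright: N8-C3 forms between a terminal nitrogen of one molecule and the oxygen-bearing carbon of the other, and N6-C2 forms between the remaining terminal nitrogen and the methyl-bearing carbon. In the same step, N8-N7 drops to a single bond and C3-C2 drops to a double bond. The nitrogen component is `C/[N:8]=[N+:7](\C)[N-:6]C(=O)C(F)(F)F`, an open chain of three nitrogen atoms, N8, N7 and N6 in that order. N8 carries one methyl group and has a double bond to N7. N7, the central atom of the chain, carries another methyl group and a formal positive charge. N6, at the far end, carries a formal negative charge and a trifluoroacetyl group, attached through its carbonyl carbon; the three fluorine atoms of this group sit on the carbon next to the carbonyl. The molecule as a whole is neutral. The other component is `CO[C:3]#[C:2]C`, in which C3 and C2 are joined by a triple bond. C3 carries a methoxy group through its oxygen atom, and C2 carries a methyl group, so both carbons of the triple bond are substituted and neither bears hydrogen. The product is `CO[C:3]1=[C:2](C)[N:6](C(=O)C(F)(F)F)[N:7](C)[N:8]1C`, a neutral five-membered ring of three adjacent nitrogen atoms and two carbon atoms, running C3, C2, N6, N7, N8. Every group stays on the atom that carried it in the starting molecules. The methoxy group is on C3, a methyl group is on C2, the trifluoroacetyl group is on N6, and N7 and N8 each keep their methyl group. The two carbons of the ring carry its one double bond, and the three ring nitrogens carry formal charges nowhere in the drawn product.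

This reaction's class has a card, which rests on 36 reactions of our own computing; each is, as drawn, a 1,3-dipolar cycloaddition of an azimine to an alkyne, and has a path that joins its two ends; all of them pair an azimine with an internal alkyne or ethyne; this reaction, of which the same holds, is not among them. At ωB97M-V/def2-TZVP//B3LYP-D3(BJ)/def2-SVP in the gas phase, all energies are electronic; a barrier counts from the separated molecules. The card's barriers have a median of 13.7 kcal/mol, which is the card's estimate for this reaction; eight of ten lie between 8.0 kcal/mol and 21.5 kcal/mol. The card's test on itself: each member is left out in turn and given the median of the others; the mean absolute error is 3.5 kcal/mol, and 53% of the estimates lie within two kcal/mol. This reaction's barrier from the calculation itself is 12.9 kcal/mol. That lies inside the span of the card's middle eight tenths. At 0.8 kcal/mol too high, the estimate's miss is smaller than the card's mean error of 3.5 kcal/mol. At the saddle point, for N8-C3 the card's middle eight tenths run from 2.08 Å to 2.20 Å; the median of all, 2.16 Å, is the estimate; the calculated length, 2.05 Å, lies 0.11 Å from it; for N6-C2 the card's middle eight tenths run from 2.12 Å to 2.22 Å; the median of all, 2.19 Å, is the estimate; the calculated length, 2.27 Å, lies 0.08 Å from it. The estimate has the two forming bonds equally long to within 0.03 Å; in the calculation N6-C2 is the longer. As judged by how far its bonds have changed, the saddle point is early.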